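The question is how the step `CC(=O)Oc1ccc(/[C:3](=[N:2]\C)[N:7]=[N+:9]=[N-:8])cc1>>CC(=O)Oc1ccc(-[c:3]2[n:2](C)[n:8][n:9][n:7]2)cc1` runs from its reactant end to its product end: which bonds change, how high the barrier is and where the transition state lies. The step drawn here, read from left to right, is an azide-tetrazole ring closure.

At the reactant end stands `C/[N:2]=[C:3](/[N:7]=[N+:9]=[N-:8])c1ccc(OC(C)=O)cc1`. Its benzene ring carries two groups in para positions: the acetate ester group, bonded through its oxygen, and C3. C3 has three neighbours: the ring carbon, N2 and N7. N2 is drawn with a double bond to C3 and carries a methyl group. N7 begins the azide group: it is joined to N9, and N9 is joined to the terminal N8. The positive formal charge sits on N9 and the negative one on N8. The five atoms form an open chain that runs N2, C3, N7, N9, N8, and N2 and N8 are its two ends.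

The product is `CC(=O)Oc1ccc(-[c:3]2[n:7][n:9][n:8][n:2]2C)cc1`. It holds a ring of five atoms, one carbon and four nitrogens. Around this ring the atoms run C3, N2, N8, N9, N7. The methyl group is still on N2, and the benzene ring with its ester group is still on C3. The one bond that forms is N2-N8, and the drawing shows no bond that breaks. The bond orders are of Wiberg's kind, in the IAO basis. The computed order of C3-N7 goes up, and those of N2-C3 and N9-N8 go down.

For the energies, the level is B3LYP-D3(BJ)/def2-SVP in the gas phase and the energies are given in electronic energy, unless something else is named; a barrier is counted from the minimum at the reactant end of the path. The atoms to look at are N2 and N8. At 1% of the stretch of the path in which the bonds change the electronic energy at B3LYP-D3(BJ)/def2-SVP in the gas phase is 9.9 kcal/mol above the minimum at the reactant end of the path, with N2-N8 at 2.52 Å (bond order 0.12).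

How high does the path go? In the calculation, the path has a barrier in electronic energy above the minimum at the reactant end of the path at B3LYP-D3(BJ)/def2-SVP in the gas phase that comes to 12.9 kcal/mol. Next to it stands a barrier in electronic energy above the minimum at the reactant end of the path at ωB97M-V/def2-TZVP//B3LYP-D3(BJ)/def2-SVP in the gas phase that comes to 13.8 kcal/mol.

Where does the transition state lie? The transition state lies at 32% of the stretch of the path in which the bonds change. Judged by how far the bond changes have come, the transition state is early.

How many stages does the path have? The path has a single stage.

Where does N2-N8 reach half of its change? N2-N8 reaches half of its change at 58% of the stretch of the path in which the bonds change.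

The atoms to look at are again N2 and N8. At 77% of the stretch of the path in which the bonds change the electronic energy at B3LYP-D3(BJ)/def2-SVP in the gas phase is 0.8 kcal/mol above the minimum at the reactant end of the path, with N2-N8 at 1.68 Å (bond order 0.87). At 77% of that stretch the path is not yet at its end: the energy there lies 19.0 kcal/mol above the minimum at the product end of the path. The computed step has a reaction energy of -18.2 kcal/mol in electronic energy between the minima at the two ends of the path at B3LYP-D3(BJ)/def2-SVP in the gas phase.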